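The groups at the reacting atoms can be read directly from the two structures of `CCOC(=O)[C@H:7]([CH:1]=[CH2:5])[O:2][C:8]#[N:4]>>CCOC(=O)/[CH:7]=[CH:1]\[CH2:5][N:4]=[C:8]=[O:2]`. The step drawn here, read from left to right, is a [3,3]-sigmatropic rearrangement of an allylic cyanate or thiocyanate to an isocyanate or isothiocyanate.

In the reactant, C7 is a stereocentre as drawn. It bears one hydrogen, the ethyl ester group through its carbonyl carbon, the vinyl unit made up of C1 and C5, and the oxygen O2. C1 carries one hydrogen, and C5 is a terminal methylene end. O2 links C7 to C8, and C8 has no other neighbour than O2 and N4, to which it is joined by a triple bond. N4 is the terminal atom of that unit. The ester group thus stands directly on C7, the carbon at which the oxygen is attached, and it is two bonds away from C5. No hydrogen moves in the step, and no bond of the ester group is among the bonds that change.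

The new bond N4-C5 forms between the nitrogen end of the cyanate group and the methylene end of the vinyl unit, and O2-C7 breaks, so the oxygen parts from the carbon that carries the ester group. The other four bonds on the way change their order: C8-O2 rises to a double bond, N4-C8 drops from a triple to a double bond, C7-C1 rises to a double bond and C1-C5 drops to a single bond. The product therefore has the isocyanate group attached through N4 to C5, with C8 standing between N4 and O2. C7 is no longer a stereocentre: it is now a carbon of the double bond and still bears the ester group, directly joined to that double bond. As drawn, the ester carbon and C5 stand on the same side of C7-C1. The two drawn ends fix this account of the bonds, and they do not give the geometry between them. At the saddle point the reacting atoms O2, C8, N4, C5, C1 and C7 form a ring of six atoms, with the ester carbonyl group s-cis to the forming C7-C1 double bond.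

Counted from the minimum at the reactant end of the path, the energies are electronic, at B3LYP-D3(BJ)/def2-SVP in the gas phase; how far a bond has come is measured by the share made of its change in Wiberg bond order from end to end of the path. This step's barrier is 12.2 kcal/mol and its reaction energy -36.9 kcal/mol. The saddle point has N4-C5 at 2.53 Å (bond order 0.15) and O2-C7 at 1.96 Å (bond order 0.38). The 162 steps of its class, computed alike, have a median of 38% for how far the two forming and breaking bonds have come at the saddle point, and eight of ten lie between 34% and 41%; here it is 35% on the mean: this step lies at the lower edge of that span, within a point of its end. These steps split at their median reaction energy, -29.8 kcal/mol: the more downhill half has its saddle points at a median of 36%, the other half at 40%: in this class the bonds have come less far at the saddle points of the more downhill steps; this step is of the more downhill half. Three classes, computed alike and ordered by their median reaction energies, each with that median and, behind it, the median of how far the bonds have come at its saddle points: 145 steps of the kind a 1,3-dipolar cycloaddition of an azide to an alkyne: -66.6 kcal/mol, 22%; this step's own class, 162 steps: -29.8 kcal/mol, 38%; 67 steps of the kind a [1,7]-sigmatropic hydrogen shift: -3.7 kcal/mol, 49%. On a next step of this step's class allow for 4 points to either side of the class's median: eight of ten or more of its steps lie within that; less far the more downhill that next step is.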